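`C[C:1](=[CH2:7])[CH2:9][S@@:2](C)=[N:3]S(=O)(=O)CC#N`

Notes to self on this step. S2 carries a methyl group, the methylene C9 and a double bond to N3. N3 carries the sulfonyl group, and the carbon on the far side of that sulfonyl group bears the cyano group. C9 is joined to C1, and C1 bears a methyl group and a double bond to the methylene end C7. The reaction as drawn: `C[C:1](=[CH2:7])[CH2:9][S@@:2](C)=[N:3]S(=O)(=O)CC#N>>C[C:1]([CH2:7][N:3](S(=O)(=O)CC#N)[S:2]C)=[CH2:9]`.

As drawn, from left to right, this step is a [2,3] rearrangement of an allyl sulfilimine to an N-allyl sulfenamide.

Reading across the arrow, C7-N3 forms, C9-S2 breaks, C7-C1 and S2-N3 drop to single bonds and C1-C9 rises to a double bond.

What would one expect from the structures alone? The forecaster pictured one concerted motion with no intermediate; it expected one stage. It reasoned that carbon-sulfur bonds of this kind would be weak and long, so C9-S2 should loosen ahead of the closing of C7-N3. The forecaster judged that the transition state would be central, since both bonds should change substantially at the saddle. The forecaster reasoned that the sulfonyl group would weaken N3 as a nucleophile; it thought that this penalty should raise the barrier.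

Now the path itself. For the energies, energies are given in electronic energy at B3LYP-D3(BJ)/def2-SVP in the gas phase and a barrier is counted from the minimum at the reactant end of the path, unless something else is named. For tracking the bonds, the bond orders are of Wiberg's kind, in the IAO basis and the charges are IAO charges.

For the pair C7-N3 and C9-S2 on the climb, 23% into the stretch of the path in which the bonds change, the electronic energy at B3LYP-D3(BJ)/def2-SVP in the gas phase stands at 9.8 kcal/mol above the minimum at the reactant end of the path; C7-N3 is 2.59 Å long (bond order 0.11), C9-S2 is 2.20 Å long (0.58).

Where does the transition state lie? The transition state comes at 44% of the stretch of the path in which the bonds change. The blind forecast that the transition state would be central does not hold: judged by how far the bond changes have come, the transition state is early.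

How high is the saddle? The calculation has a barrier that comes to 22.6 kcal/mol in electronic energy above the minimum at the reactant end of the path at ωB97M-V/def2-TZVP//B3LYP-D3(BJ)/def2-SVP in the gas phase. Beside it stands a barrier that comes to 12.3 kcal/mol in electronic energy above the minimum at the reactant end of the path at B3LYP-D3(BJ)/def2-SVP in the gas phase. The blind forecast of 24.0 kcal/mol for the barrier in electronic energy above the minimum at the reactant end of the path at B3LYP-D3(BJ)/def2-SVP in the gas phase turned out 11.7 kcal/mol too high.

Do the two bonds change in step or one after the other? The blind forecast that C9-S2 would change before C7-N3 along the path holds: along the path C7-N3 lags behind C9-S2. In numbers, C9-S2 reaches half of its change at 40% of the stretch of the path in which the bonds change, and C7-N3 reaches half of its change at 66% of that stretch. At the saddle itself, at the transition state, C9-S2 is further along than C7-N3.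

On the overall shape of the path, the blind forecast that the path would run in one stage holds: the path runs in one stage.

Next comes the pair C7-N3 and C9-S2 again: 49% into the stretch of the path in which the bonds change, the electronic energy at B3LYP-D3(BJ)/def2-SVP in the gas phase stands at 12.2 kcal/mol above the minimum at the reactant end of the path; C7-N3 is 2.29 Å long (bond order 0.29), C9-S2 is 2.50 Å long (0.33).

The point at 49% of that stretch is not the path's end: its energy stands 34.6 kcal/mol above the minimum at the product end of the path. The whole step carries a -22.4 kcal/mol reaction energy in electronic energy between the minima at the two ends of the path at B3LYP-D3(BJ)/def2-SVP in the gas phase. Oxidised sulfur needs a larger basis than def2-SVP. This step's reaction energy is better taken from ωB97M-V/def2-TZVP, which on the same geometries gives -14.3 kcal/mol.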